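Notes to self on this one. Groups first, straight from the drawing: `O=c1o[cH:1][c:8](C(F)(F)F)[cH:4][cH:9]1.CS[C:6]#[CH:7]>>CS[C:6]1=[CH:7][C@H:9]2C(=O)O[C@@H:1]1[C:8](C(F)(F)F)=[CH:4]2`. The left-hand molecule is a six-membered lactone ring. C9 sits next to the carbonyl carbon, and C1 is bonded to the ring oxygen. C8, the neighbour of C1, bears the trifluoromethyl group, and C4 lies between C8 and C9. On the alkyne, the methylthio group sits on C6, and C7 is the terminal carbon with its hydrogen.

Reading across the arrow, two bonds form, C9-C7 and C1-C6. C4-C8 rises to a double bond, while C9-C4 and C8-C1 drop to a single bond and C6-C7 drops from a triple to a double bond. The lactone bridge stays, spanning C1 and C9. The step drawn here, read from left to right, is a Diels-Alder reaction of a 2-pyrone with an alkyne.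

The forecaster reasoned that the ring would be a reluctant diene. It thought that the delocalization of the lactone would have to be given up on the way to the saddle point. The trifluoromethyl group on C8 should drain further density from the diene. The sulfur lone pair on C6 should push density toward C7. The forecaster judged that alkynes were poorer dienophiles than alkenes, and it reasoned that their stiffer frontier orbitals would add to the barrier. For the whole step, trading two pi bonds for two sigma bonds should pay strongly. The forecaster argued that the lost delocalization and the bridged bicycle would claw back a good portion of that gain. It expected a clearly downhill step, short of a simple addition of diene to alkene.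

Time for energies. What follows is electronic energy at ωB97M-V/def2-TZVP on geometries from B3LYP-D3(BJ)/def2-SVP in the gas phase wherever nothing else is named, with each barrier counted from the separated molecules. The calculation finds a barrier of 20.3 kcal/mol in electronic energy above the separated molecules at ωB97M-V/def2-TZVP//B3LYP-D3(BJ)/def2-SVP in the gas phase. The blind forecast of 25.0 kcal/mol for the barrier in electronic energy above the separated molecules at ωB97M-V/def2-TZVP//B3LYP-D3(BJ)/def2-SVP in the gas phase lies 4.7 kcal/mol over the calculated value.

The same saddle point can be quoted a second way. Quoted like that, it stands at a barrier of 25.6 kcal/mol in electronic energy above the complex of the two partners at ωB97M-V/def2-TZVP//B3LYP-D3(BJ)/def2-SVP in the gas phase. The gap between the two zeros is worth a note at the level of the geometries. Counted from the complex of the two partners the barrier in electronic energy at B3LYP-D3(BJ)/def2-SVP in the gas phase is 7.0 kcal/mol higher than counted from the separated molecules. One caution: in a basis of this size each partner borrows the other's basis functions once the two are close, which lowers the complex and the transition state by a few kcal/mol against the separated molecules (basis-set superposition).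

Next question: how far does the number move with the level, the geometries staying fixed? Across the levels, the barrier in electronic energy above the separated molecules in the gas phase, always with the saddle point and the minima on both sides as optimised at B3LYP-D3(BJ)/def2-SVP, comes to 15.8 kcal/mol at B3LYP-D3(BJ)/def2-SVP, 20.9 kcal/mol at M06-2X/def2-TZVP, 20.3 kcal/mol at ωB97X-D/def2-SVP, 23.6 kcal/mol at ωB97X-D/def2-TZVP and 20.3 kcal/mol at ωB97M-V/def2-TZVP. Now the shifts, one at a time. In electronic energy in the gas phase, the change from B3LYP-D3(BJ)/def2-SVP to M06-2X/def2-TZVP//B3LYP-D3(BJ)/def2-SVP raises the barrier, counted from the separated molecules, by 5.1 kcal/mol. Next, in electronic energy in the gas phase, the change from B3LYP-D3(BJ)/def2-SVP to ωB97X-D/def2-SVP//B3LYP-D3(BJ)/def2-SVP raises the barrier, counted from the separated molecules, by 4.5 kcal/mol. And in electronic energy in the gas phase, the change from B3LYP-D3(BJ)/def2-SVP to ωB97X-D/def2-TZVP//B3LYP-D3(BJ)/def2-SVP raises the barrier, counted from the separated molecules, by 7.8 kcal/mol.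

Last, where the step leads. The path closes with a reaction energy of -37.3 kcal/mol in electronic energy between the minima at the two ends of the path at ωB97M-V/def2-TZVP//B3LYP-D3(BJ)/def2-SVP in the gas phase. The geometry level shows a reaction energy of -34.3 kcal/mol in electronic energy between the minima at the two ends of the path at B3LYP-D3(BJ)/def2-SVP in the gas phase. The step also has a reaction energy of -42.6 kcal/mol in electronic energy between the separate, relaxed molecules of the two sides at ωB97M-V/def2-TZVP//B3LYP-D3(BJ)/def2-SVP in the gas phase. The blind forecast of -20.0 kcal/mol for the reaction energy in electronic energy between the separate, relaxed molecules of the two sides at ωB97M-V/def2-TZVP//B3LYP-D3(BJ)/def2-SVP in the gas phase lies 22.6 kcal/mol over the calculated value.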